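I start with what is drawn. In `C=C/[CH:4]=[N+:6](/C)[O-:9]`, C4 bears a vinyl group, and N6 bears a methyl group and O9. The alkene `C[C:8](C)=[CH:5][N+](=O)[O-]` has two methyl groups on C8 and a nitro group directly on C5. In the other member the alkene is `C[C:8](C)=[CH:5]CC#N`, with two methyl groups on C8 again. There a methylene stands between C5 and the cyano group. That is the one change. It sits on C5, an atom that gains a bond.

Now the reaction itself, for the nitro member: `C=C/[CH:4]=[N+:6](/C)[O-:9].C[C:8](C)=[CH:5][N+](=O)[O-]>>C=C[C@@H:4]1[N:6](C)[O:9][C:8](C)(C)[C@@H:5]1[N+](=O)[O-]`. C4-C5 forms and O9-C8 forms, so a ring of five atoms closes. C4-N6 drops to a single bond, and C5-C8 drops to a single bond. I stay on the exo path in both members.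

What should the change do to the barrier? The forecaster reasoned that the methylene would insulate the cyano group from the double bond. It reasoned that this alkene would behave almost like a plain alkyl-substituted one. The forecaster argued that the nitro group would pull electron density out of the alkene and lower its empty orbital. The filled orbital of the dipole should then interact with that alkene far better. The forecaster expected the nitro member to have the lower barrier and named a size for the gap.

The level is ωB97M-V/def2-TZVP//B3LYP-D3(BJ)/def2-SVP in the gas phase, the energies are given in electronic energy and a barrier is counted from the separated molecules, unless something else is named. The blind forecast that the nitro member would have the lower barrier holds: the barrier in electronic energy above the separated molecules at ωB97M-V/def2-TZVP//B3LYP-D3(BJ)/def2-SVP in the gas phase for the cyanomethyl member, 14.1 kcal/mol, is higher than that for the nitro member, 9.6 kcal/mol. As to the size of the gap, the blind forecast of 4.5 kcal/mol for the gap by which the nitro member would lie below the other, both barriers taken in electronic energy above the separated molecules at ωB97M-V/def2-TZVP//B3LYP-D3(BJ)/def2-SVP in the gas phase, came out exactly right, which counts as a hit.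

I fix the effect of the change in one line. In the calculation, the barrier in electronic energy above the separated molecules at ωB97M-V/def2-TZVP//B3LYP-D3(BJ)/def2-SVP in the gas phase of the nitro member lies 4.5 kcal/mol below that of the cyanomethyl member.

Now I look inside each transition state. Bond orders are Wiberg bond orders in the IAO basis, at B3LYP-D3(BJ)/def2-SVP. The transition state is central in both members.

The changed group sits on C5. C5 is one end of C4-C5. I ask about that bond next. The two members are about the same in the C4-C5 distance and the share of its change in bond order that C4-C5 has made, all at the transition state.

Now to O9-C8, the other bond that forms. Its far end is C8, with the two methyl groups. The optimised structures have it this way: O9-C8 at the transition state of the cyanomethyl member, 2.03 Å, is longer than that bond at the transition state of the nitro member, 1.86 Å. Its bond order tells me how far it has come: the share of its change in bond order that O9-C8 has made at the transition state of the cyanomethyl member, 42%, is smaller than that at the transition state of the nitro member, 56%.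

Next I weigh the two new bonds inside each member. O9-C8 is further along than C4-C5 at the transition state of the nitro member. For the other member, at the transition state of the cyanomethyl member, O9-C8 and C4-C5 are about equally far along.

Where does the step end? The reaction energy in electronic energy between the separate, relaxed molecules of the two sides at ωB97M-V/def2-TZVP//B3LYP-D3(BJ)/def2-SVP in the gas phase for the cyanomethyl member, -30.2 kcal/mol, and that for the nitro member, -31.0 kcal/mol, are about the same.

Does the O9-C8 distance at the transition state go along with the barrier here?

In this pair the lower barrier in electronic energy above the separated molecules at ωB97M-V/def2-TZVP//B3LYP-D3(BJ)/def2-SVP in the gas phase goes with the shorter O9-C8 distance at the transition state.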